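In which ring of atoms do the bonds change in the step `[H]/[N:2]=[CH:1]\[CH:6]=[C:8](\C)N>>C[C@@:8]1(N)[C@@H:1]2[NH:2][C@@H:6]21`, and how is its barrier corrected? The bonds that change in this step: a carbon-carbon bond forms, a carbon-nitrogen bond forms, a carbon-carbon double bond becomes a single bond and a carbon-nitrogen double bond becomes a single bond; the members of its class, steps that start from one molecule, drawn from a public data set and recomputed here, share this pattern. For the class it counts which bonds change and which of them share an atom, nothing else in the molecule; no member has more than 9 non-hydrogen atoms.

At the saddle point the reacting atoms C1, N2, C6 and C8 form a ring of four atoms. The reactant is a single open chain: N2 is double-bonded to C1, C1 is singly bonded to C6, and C6 is double-bonded to C8. N2, C1 and C6 each carry one hydrogen, and C8 carries a methyl group and an amino group. The new bond C8-C1 forms between the carbon bearing those two groups and the carbon attached to nitrogen. The new bond C6-N2 forms between the nitrogen and the hydrogen-bearing carbon of the carbon-carbon double bond. In the same step C8-C6 drops to a single bond and C1-N2 drops to a single bond. The product has two three-membered rings, one of C1, N2 and C6 and one of C1, C6 and C8, which share the edge between C1 and C6. N2 now bears its hydrogen and two ring bonds, C1 and C6 each bear a hydrogen and three ring bonds, and C8 bears the methyl group, the amino group and two ring bonds.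

In this class one molecule passes through the saddle point; its barriers here are measured from the minimum at the reactant end of the path, at B3LYP-D3(BJ)/def2-SVP, gas phase, on that level's own geometries and harmonic frequencies. The zero-point energy is the vibrational energy left at absolute zero; the saddle point's share less the starting point's is added to the electronic barrier. For this step the calculation gives 91.7 kcal/mol in electronic energy and 89.3 kcal/mol with zero-point energy: its correction is -2.4 kcal/mol. 77 steps of the class are counted: their median correction is -1.9 kcal/mol, and four of five run from -2.8 kcal/mol to -0.5 kcal/mol; this step's correction lies inside that range. To estimate a further step of this class, take 1.9 kcal/mol off its electronic barrier and expect to be within 1.4 kcal/mol, as for at least four in five counted steps. The rule's answer for this step is 89.8 kcal/mol, the calculated barrier 89.3 kcal/mol; they part by 0.5 kcal/mol: inside the margin. This step's electronic barrier is better taken from ωB97M-V/def2-TZVP, which on the same geometries gives 84.6 kcal/mol.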